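`CC(C)[C:1](C)=[C:7]=O.CC[CH:8]=[O:5]>>CC[C@@H:8]1[C@:1](C)(C(C)C)[C:7](=O)[O:5]1`

`CC(C)[C:1](C)=[C:7]=O.CC(C)[CH:8]=[O:5]>>CC(C)[C@:1]1(C)[C:7](=O)[O:5][C@@H:8]1C(C)C`

Taken from left to right as drawn, the one reaction is a [2+2] cycloaddition of a ketene with a carbonyl compound to a beta-lactone and so is the other.

One change between the two: an ethyl group in the ethyl member, an isopropyl group in the isopropyl member. Left-hand side, both members: two separate molecules. One is the same ketene each time, with a methyl and an isopropyl group on C1 and with C1 doubly bonded to C7. That isopropyl group belongs to the ketene in both members; the varied group stands on the other molecule. The other molecule is an aldehyde with a C8-O5 double bond. Right-hand side, both members: one molecule, a beta-lactone with a four-membered ring. The ring atoms are C1, C7, O5 and C8. Two bonds form, C1-C8 and C7-O5. C1-C7 drops to a single bond, and C8-O5 drops to a single bond too. So no pair of atoms bonded on the left is left unbonded on the right. The varied group sits directly on C8 on both sides, so it is attached to an atom whose bonds change. On the left, C8 is the aldehyde carbon. On the right, C8 is a ring carbon bonded to both C1 and O5.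

The structures of reactants and products were optimised once, at B3LYP-D3(BJ)/def2-SVP, and both levels use them; reaction energies are ranked with their signs, the more negative being the lower, and not ranked at 1.0 kcal/mol or less apart; one definition serves both members: right-hand side less left-hand side, taken between the separate, relaxed molecules of the two sides; gas phase and electronic energy are common to the four reaction energies.

The ethyl member's reaction energy at M06-2X/def2-TZVP amounts to -32.2 kcal/mol, the isopropyl member's to -30.8 kcal/mol: a difference of 1.4 kcal/mol, and the ethyl member lies lower.

At ωB97M-V/def2-TZVP the reaction energy of the ethyl member is -34.4 kcal/mol and that of the isopropyl member -33.1 kcal/mol: the ethyl member is lower in reaction energy by 1.3 kcal/mol.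

Run the isopropyl member's reaction forwards and the ethyl member's backwards, on paper: the energy of that exchange is the isopropyl member's reaction energy less the ethyl member's.

The step from M06-2X/def2-TZVP to ωB97M-V/def2-TZVP changes the reaction energy of the ethyl member by -2.2 kcal/mol and that of the isopropyl member by -2.3 kcal/mol; the difference reads +1.4 kcal/mol at M06-2X/def2-TZVP and +1.3 kcal/mol at ωB97M-V/def2-TZVP and so changes by 0.1 kcal/mol.

For 461 pairs from 357 reactions of the class, by size, reaction energies shift by 1.6 kcal/mol in the median and differences change by 0.3 kcal/mol; eight in ten differences change by no more than 0.5 kcal/mol; of 388 pairs with a lower member at M06-2X/def2-TZVP, that member is still the lower at ωB97M-V/def2-TZVP in 384, the other one in none, and the call is too close in 4; this pair is part of that count.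

On a further pair from this class, no correction is applied: the difference at M06-2X/def2-TZVP is taken over at ωB97M-V/def2-TZVP, and eight times out of ten that misses by 0.5 kcal/mol or less; in 384 of the 388 ranked pairs the lower member stays the same; single reaction energies are shifted at least twice as much, 1.6 kcal/mol against 0.3 kcal/mol in the median; the accuracy of either level is not what these counts test.

For this pair the rule is off by 0.1 kcal/mol, a miss within the 0.5 kcal/mol that covers eight pairs in ten; and the ethyl member keeps the lower reaction energy from M06-2X/def2-TZVP to ωB97M-V/def2-TZVP.

How often such an estimate holds was counted on some computed cases of the class; for further cases it may hold less often.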